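`CC(C)/[CH:3]=[S+:4]/[O-:9].O=C[CH:6]=[CH2:5]>>CC(C)[C@H:3]1[S:4][O:9][C@H:6](C=O)[CH2:5]1`

`CC(C)/[CH:3]=[S+:4]/[O-:9].O=C(C(F)(F)F)[CH:6]=[CH2:5]>>CC(C)[C@@H:3]1[S:4][O:9][C@@H:6](C(=O)C(F)(F)F)[CH2:5]1`

The two reactions drawn here belong to one class: read from left to right, each is a 1,3-dipolar cycloaddition of a sulfine (a thiocarbonyl oxide) to an alkene.

Both reactions start from one and the same sulfine, in which C3 carries an isopropyl group and a hydrogen and is double-bonded to S4, and S4 carries O9. S4 bears a formal positive charge and O9 a formal negative charge. The partner in each reaction is a terminal alkene: C5 is its methylene end, and C6 carries one hydrogen and a carbonyl group. In both members two bonds form: C3-C5 joins the carbon of the sulfine to the methylene end, and O9-C6 joins the oxygen of the sulfine to the substituted alkene carbon. C3-S4 drops to a single bond, and C5-C6 drops to a single bond. The one group that is changed is the group on C6: a formyl group in the formyl member, and a trifluoroacetyl group in the trifluoroacetyl member, whose carbonyl carbon has a trifluoromethyl group in the place of the formyl hydrogen. This group stands directly on an atom of the new O9-C6 bond. Each product is a saturated five-membered ring of one sulfur, one oxygen and three carbon atoms. The ring runs C3, S4, O9, C6, C5 and back to C3, with the isopropyl group on C3 and the member's carbonyl group on C6.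

Both members' barriers are counted from the separated molecules; the kind of energy and the level stay the same throughout: electronic energy, at B3LYP-D3(BJ)/def2-SVP; both media use one set of geometries, optimised in the gas phase; which barrier is the lower is said only for gaps over 1.0 kcal/mol. In the gas phase the calculation gives 4.6 kcal/mol for the formyl member and 2.5 kcal/mol for the trifluoroacetyl member; the trifluoroacetyl member's is the lower by 2.1 kcal/mol. The formyl member's barrier stands at 7.3 kcal/mol and the trifluoroacetyl member's at 4.2 kcal/mol in a conductor-like polarizable continuum model of acetonitrile; the trifluoroacetyl member's is the lower by 3.1 kcal/mol. Going from the gas phase to the conductor-like model of acetonitrile, the barrier of the formyl member moves by +2.7 kcal/mol, that of the trifluoroacetyl member by +1.7 kcal/mol; the trifluoroacetyl member's barrier less the formyl member's makes a gap of -2.1 kcal/mol before the change and of -3.1 kcal/mol after, a move of 1.0 kcal/mol. Over 436 counted pairs, made of 356 reactions of this class, by size, the median move is 2.2 kcal/mol for a barrier and 0.7 kcal/mol for a gap, and eight gaps of ten move by 1.1 kcal/mol or less; the order that is called in the gas phase, in 297 pairs, stands in the conductor-like model of acetonitrile in 252, is turned round in none and is too close to call in 45; this pair is among those counted. When a further pair of the class is taken up, the gap in the gas phase stands for the gap in the conductor-like model of acetonitrile, give or take 1.1 kcal/mol in eight cases of ten; against a gap's 0.7 kcal/mol, a barrier's own median move is 2.2 kcal/mol: twice as much or more; these numbers are on the change of medium alone, not on how true the continuum model is. The gap of this pair moves by 1.0 kcal/mol, which lies within the 1.1 kcal/mol that covers eight cases of ten; the pair's order holds: the trifluoroacetyl member has the lower barrier in the gas phase and in the conductor-like model of acetonitrile.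

How often such an estimate holds was counted on some computed cases of the class; for further cases it may hold less often.

The def2-SVP basis is too small for the bonds of oxidised sulfur. Outside that comparison, on the same geometries, the more reliable ωB97M-V/def2-TZVP gives gas-phase barriers of 16.9 kcal/mol for the formyl member and 15.0 kcal/mol for the trifluoroacetyl member.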